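`N#CC/[CH:9]=[CH:6]\[CH2:4][O:7][CH:3]=[CH2:8]`

One group changes and nothing else: the group on C9 is cyanomethyl in one member and bromo in the other. Let us write both reactions on the board, `N#CC/[CH:9]=[CH:6]\[CH2:4][O:7][CH:3]=[CH2:8]>>N#CC[C@@H:9]([CH2:8][CH:3]=[O:7])[CH:6]=[CH2:4]` for the cyanomethyl member and `Br/[CH:9]=[CH:6]\[CH2:4][O:7][CH:3]=[CH2:8]>>Br[C@H:9]([CH2:8][CH:3]=[O:7])[CH:6]=[CH2:4]` for the bromo member. Now we trace what has to happen in each. C8-C9 forms and O7-C4 breaks. C3-O7 rises to a double bond, and C4-C6 rises to a double bond. C8-C3 drops to a single bond, and C6-C9 drops to a single bond. The changed group therefore sits right on C9, an atom that gains a bond. The bromine atom is bonded to C9 directly, while in the other member a methylene carbon stands between C9 and the cyano group.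

What does this one change do? How high is the barrier in each member, what happens at the new bond on C9, does the breaking bond respond as well, and where does each step end?

We need energies now. What follows is electronic energy at ωB97M-V/def2-TZVP on geometries from B3LYP-D3(BJ)/def2-SVP in the gas phase wherever nothing else is named, with each barrier counted from the reactant at its lowest located minimum. Taking the members in the order we wrote them, going from the cyanomethyl member to the bromo member raises the barrier in electronic energy above the reactant at its lowest located minimum at ωB97M-V/def2-TZVP//B3LYP-D3(BJ)/def2-SVP in the gas phase by 2.9 kcal/mol, from 33.3 kcal/mol to 36.2 kcal/mol.

Now to the transition states. The six reacting atoms C3, O7, C4, C6, C9 and C8 form a ring, and the calculation has that ring as a chair in the cyanomethyl member and as a chair in the bromo member. By bond order is meant the Wiberg bond order in the IAO basis, at B3LYP-D3(BJ)/def2-SVP. The group stands on C9. The next bond to ask about is C8-C9: how long is it in each member, and how far has it come? Then comes O7-C4, with the same two questions, and we also ask how evenly the pair changes. The two members are about the same in the C8-C9 distance, the O7-C4 distance, the mean share of their change in bond order that the two forming and breaking bonds have made and the synchronicity, all at the transition state.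

Within the cyanomethyl member, which of the pair has come further? At the transition state of the cyanomethyl member, O7-C4 is further along than C8-C9. And within the bromo member? At the transition state of the bromo member, O7-C4 is further along than C8-C9. Where along the path do these saddle points stand? In the calculation, the transition state is central in both members.

That leaves the end of the step. Each product has an aldehyde group at C3, and C9 now carries its group, C8 and the vinyl group made of C6 and C4. How do the two reaction energies stand? The reaction energy in electronic energy between the separate, relaxed molecules of the two sides at ωB97M-V/def2-TZVP//B3LYP-D3(BJ)/def2-SVP in the gas phase for the cyanomethyl member, -19.7 kcal/mol, is lower than that for the bromo member, -17.9 kcal/mol. We close on the barriers from the method that made the geometries: the barrier in electronic energy above the reactant at its lowest located minimum at B3LYP-D3(BJ)/def2-SVP in the gas phase for the bromo member, 30.5 kcal/mol, is higher than that for the cyanomethyl member, 27.8 kcal/mol.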